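What is the barrier of the step `CCOC(=O)[C:7]([S:3][CH2:1][CH:2]=[CH2:4])=[CH2:5]>>CCOC(=O)[C:7](=[S:3])[CH2:5][CH2:4][CH:2]=[CH2:1]`, and how does its value depend on the way it is counted?

C7 carries the ester group and is bonded to S3 and, by a double bond, to C5, a methylene end. S3 also carries the allyl chain through C1, and the double bond at the far side of that chain, C2-C4, ends in the methylene C4. Read from the two sides, C5-C4 forms and S3-C1 breaks; C7-S3 rises to a double bond and C1-C2 rises to a double bond, while C5-C7 drops to a single bond and C2-C4 drops to a single bond. As drawn, from left to right, this step is a Claisen-type [3,3]-sigmatropic rearrangement of an allyl vinyl or allyl aryl ether, sulfide or amine. In the calculation the reacting atoms form a ring of six atoms at the saddle point, in the chair shape.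

The forecaster reasoned that the carbon-sulfur single bond would be long, weak and cheap to break. It expected the new carbon-sulfur double bond to be a poor pi bond that would give the step only a slight driving force. The ester group on C7 should withdraw electron density from C5 and lower the barrier somewhat. That group should also conjugate with the carbon-sulfur double bond of the product and tip the reaction slightly downhill. The forecaster assumed that the parent step without the ester group would be nearly thermoneutral and concluded that the ester group would take a small amount off both numbers.

Energies are given in electronic energy at ωB97M-V/def2-TZVP//B3LYP-D3(BJ)/def2-SVP in the gas phase, unless something else is named, and a barrier is counted from the reactant at its lowest located minimum. For this step the calculation arrives at a barrier in electronic energy above the reactant at its lowest located minimum at ωB97M-V/def2-TZVP//B3LYP-D3(BJ)/def2-SVP in the gas phase that comes to 23.4 kcal/mol. The blind forecast of 25.5 kcal/mol for the barrier in electronic energy above the reactant at its lowest located minimum at ωB97M-V/def2-TZVP//B3LYP-D3(BJ)/def2-SVP in the gas phase lies 2.1 kcal/mol over the calculated value.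

The starting point of the count is the first thing to vary, and a second zero yields a barrier in electronic energy above the minimum at the reactant end of the path at ωB97M-V/def2-TZVP//B3LYP-D3(BJ)/def2-SVP in the gas phase that comes to 23.1 kcal/mol.

The level of theory comes next. Keeping the structures of the saddle point and of the minima on both sides as B3LYP-D3(BJ)/def2-SVP gave them, the barrier in electronic energy above the reactant at its lowest located minimum in the gas phase is 18.3 kcal/mol at B3LYP-D3(BJ)/def2-SVP, 18.7 kcal/mol at B3LYP/6-31G(d), 19.4 kcal/mol at B3LYP-D3(BJ)/def2-TZVP, 21.8 kcal/mol at M06-2X/def2-TZVP and 23.4 kcal/mol at ωB97M-V/def2-TZVP. Starting from the level that supplied the geometries, in electronic energy in the gas phase, the change from B3LYP-D3(BJ)/def2-SVP to B3LYP/6-31G(d)//B3LYP-D3(BJ)/def2-SVP moves the barrier, counted from the reactant at its lowest located minimum, by 0.4 kcal/mol, which counts as about the same. In the next comparison, in electronic energy in the gas phase, the change from B3LYP-D3(BJ)/def2-SVP to B3LYP-D3(BJ)/def2-TZVP//B3LYP-D3(BJ)/def2-SVP raises the barrier, counted from the reactant at its lowest located minimum, by 1.1 kcal/mol. The third comparison is this one: in electronic energy in the gas phase, the change from B3LYP-D3(BJ)/def2-SVP to M06-2X/def2-TZVP//B3LYP-D3(BJ)/def2-SVP raises the barrier, counted from the reactant at its lowest located minimum, by 3.5 kcal/mol.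

The medium comes last. Going from the gas phase to a conductor-like polarizable continuum model of acetonitrile at B3LYP-D3(BJ)/def2-SVP, in electronic energy, lowers the barrier, counted from the reactant at its lowest located minimum, by 1.7 kcal/mol, and going from the gas phase to the SMD (solvation model based on density) continuum model of acetonitrile at B3LYP-D3(BJ)/def2-SVP, in electronic energy, lowers the barrier, counted from the reactant at its lowest located minimum, by 2.1 kcal/mol. With the other solvent, going from the gas phase to a conductor-like polarizable continuum model of toluene at B3LYP-D3(BJ)/def2-SVP, in electronic energy, moves the barrier, counted from the reactant at its lowest located minimum, by 0.9 kcal/mol, which counts as about the same, and going from the gas phase to the SMD (solvation model based on density) continuum model of toluene at B3LYP-D3(BJ)/def2-SVP, in electronic energy, lowers the barrier, counted from the reactant at its lowest located minimum, by 1.3 kcal/mol.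

The step leads on to the product. The path ends with a -1.5 kcal/mol reaction energy in electronic energy between the minima at the two ends of the path at B3LYP-D3(BJ)/def2-SVP in the gas phase. The same path shows a 0.5 kcal/mol reaction energy in electronic energy between the minima at the two ends of the path at ωB97M-V/def2-TZVP//B3LYP-D3(BJ)/def2-SVP in the gas phase. The two sides show a -0.2 kcal/mol reaction energy in electronic energy between the separate, relaxed molecules of the two sides at ωB97M-V/def2-TZVP//B3LYP-D3(BJ)/def2-SVP in the gas phase. The blind forecast of -4.0 kcal/mol for the reaction energy in electronic energy between the separate, relaxed molecules of the two sides at ωB97M-V/def2-TZVP//B3LYP-D3(BJ)/def2-SVP in the gas phase lies 3.8 kcal/mol under the calculated value.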